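The step opens on a ketone and an iridium hydride complex and closes on an alcohol and an iridium amido complex: `CCCCCCC[C:4](c1nc2ncccc2o1)=[O:1].[IrH+:3]<-1<-2<-3<-45(<-[NH2:5]CC[N:6]5S(C)(=O)=O)<-[c]5([c]1([c]2([c-]4([c]35C)C)C)C)C>>CCCCCCC[C@@H:4](c1nc2ncccc2o1)[OH:1].[Ir+:3]<-1<-2<-3<-45([NH:5]CC[N:6]5S(=O)(=O)C)<-[c]5(C)[c-]1([c]4(C)[c]3([c]52C)C)C`

The source of both geometries and energies is a neural network potential named OrbMol v2.

Read from the far end of the ketone, a heptyl chain runs to the carbonyl carbon C4. C4 is bonded to O1 and to the ring carbon that lies between the oxygen and the nitrogen of an oxazole ring, and that ring is fused to a pyridine ring. In the second partner, an ethane bridge joins N5 to N6, H5 sits on N5, and both nitrogens are bonded to the metal Ir3, as is H3. At the start Ir3 bears pentamethylcyclopentadienyl and a mesylated ethylenediamine. Arrows mark atoms through which ligands lend electrons to the metal, and arrows from neighbouring carbons stand for one side-on hold. The whole is neutral, as the charges drawn on the metal and on its ring cancel.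

On the far side of the step, C4 carries the heptyl chain, the fused rings, O1 and the former H3, and the drawing fixes one configuration at that carbon. The metal keeps N5 and N6 and its ring ligand.

The step is the reduction of a carbonyl group by an iridium hydride and the amine bound beside it. By the drawing, C4-H3 and O1-H5 form while Ir3-H3 and N5-H5 break.

The drawing leaves several questions open. Do the two molecules lie apart or together? How do the fused rings on C4 sit against the metal's ring ligand? Where are H3 and H5 when the system passes the saddle point? What does the passage cost in energy, and on which side of the step does the balance fall?

At the start and at the end the two drawn molecules lie together as one complex. In the arrangement computed, the aromatic ring on C4 faces the ring ligand of Ir3.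

The hydrogen lengths come first. At the start Ir3-H3 is 1.61 Å, at the saddle point 2.03 Å, and at the transition state C4-H3 is 1.18 Å, at the end 1.10 Å. At the start N5-H5 is 1.02 Å, at the saddle point 1.12 Å, and at the end O1-H5 is 0.99 Å. The hydride still bridges metal and carbon at the saddle point, nearer to carbon, while the proton is on the move. The angle N5-H5-O1 measures 164° in the transition structure.

The heavy atoms follow. O1-C4 moves from 1.21 Å through 1.33 Å at the saddle to 1.39 Å. Ir3-N5 comes to 2.09 Å in the transition structure, against 2.15 Å at the start and 1.97 Å at the end, and Ir3-N6 comes to 2.05 Å in the transition state, against 2.12 Å at the start and 2.02 Å at the end.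

OrbMol v2 was fitted to ωB97M-V/def2-TZVPD, and a small network trained at that level on similar steps corrected its electronic energies. No length is given for O1-H5 at the transition state, where the method is less sure. Barriers are counted from the starting form, as gas-phase electronic energy. The forward passage carries a barrier that comes to 17.1 kcal/mol. A single arrangement and conformer of the partners was followed, and a lower one is not ruled out. The second minimum sits 1.0 kcal/mol above the first. The alcohol complex faces a barrier that comes to 16.1 kcal/mol for the way back. Zero-point energy is left out of the electronic energies.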